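Two amino groups and a cyano group sit on the carbon-carbon double bond of `N#C/C(N)=C/N`, and the step leads from it to `N#CC(N)[C-]=[NH2+]`; with the reacting atoms labelled, the reaction reads `N#[C:2]/[C:5](=[CH:3]/N)[NH2:6]>>N#[C:2][CH:3](N)[C-:5]=[NH2+:6]`. What is called its class here: steps of two public data sets, computed anew, whose bonds form, break and change in order between the same elements and in the same pattern as this one's. In the reactant, C5 and C3 are the two carbons of the double bond. C5 carries the cyano group, attached through its carbon C2, and an amino group with the nitrogen N6. C3 carries one hydrogen and the second amino group, whose nitrogen has no label and appears on C3 on both sides of the reaction. The nitrile nitrogen has no label either, and its triple bond to C2 is drawn on both sides. The four labelled atoms are therefore the two alkene carbons, the cyano carbon and one amino nitrogen. One bond forms, one breaks, and two change their order. C5-C2 breaks and C3-C2 forms, so the cyano group passes from C5 to the neighbouring carbon C3. In the same step, C5-C3 drops to a single bond and C5-N6 rises to a double bond. No hydrogen changes its place. In the product, C3 is a four-connected carbon bearing hydrogen, the amino group, the cyano group and C5. C5 now has two neighbours, C3 and N6, bears no hydrogen and carries a formal negative charge. N6 keeps two hydrogens and carries a formal positive charge, and the molecule remains neutral overall, as the reactant is. At the saddle point, C2, C3 and C5 form a three-membered ring, and C5-N6 lies outside that ring.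

Counted from the minimum at the reactant end of the path: electronic energies, gas phase, geometries from B3LYP-D3(BJ)/def2-SVP throughout. The barrier of this step: 66.9 kcal/mol at M06-2X/def2-TZVP; 66.6 kcal/mol at ωB97M-V/def2-TZVP; the move, -0.3 kcal/mol. In its class, 116 steps computed alike, the same change comes to -0.3 kcal/mol in the median and to between -1.1 kcal/mol and +0.6 kcal/mol in eight of ten: this step lies inside that span. The class's median move, -0.3 kcal/mol, is small: what counts on a next step of this class computed alike is the allowance: the barrier at M06-2X/def2-TZVP with the median added came within 0.9 kcal/mol of the barrier at ωB97M-V/def2-TZVP in eight of ten or more of these steps. On this step itself 66.9 kcal/mol with the median added gives 66.6 kcal/mol, 0.0 kcal/mol from the 66.6 kcal/mol at ωB97M-V/def2-TZVP: within that allowance; without the median added the miss is 0.3 kcal/mol; this step is itself among the 116 steps counted.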